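The bonds that have to be made and broken stand in `C=[CH:3][N:6]1[C:2](=C)[NH:1]1>>C=[CH:3][N@H+:1]1[C:2](=C)[N-:6]1`: N1-C3 forms, and N6-C3 breaks. A class here gathers steps in which the same bonds change; in this step a carbon-nitrogen bond forms and a carbon-nitrogen bond breaks; its fellow members are steps that start from one molecule, from two public data sets, recomputed here. Of a structure only the changing bonds, and which of them have an atom in common, decide on membership; 9 non-hydrogen atoms is the largest member's size. What is the reactant? It is a single neutral molecule built on a three-membered ring of two nitrogens and one carbon: N1, N6 and C2. What sits on each of these ring atoms? N1 carries one hydrogen, and that is its only substituent. N6 carries the vinyl group, attached through C3, a carbon with one hydrogen and a double bond to a terminal methylene. C2 carries an exocyclic double bond to a methylene end. Now look at C3 on each side of the arrow. You find one bond from it to nitrogen in the reactant and one in the product, and the nitrogen is a different one. N1 and N6 are bonded to each other in the ring. What is new in the product? N1 now bears both the hydrogen and the vinyl group, with a formal positive charge, and N6 bears no substituent outside the ring, with a formal negative charge. Both barriers count from the minimum at the reactant end of the path, at B3LYP-D3(BJ)/def2-SVP in the gas phase, with geometries and harmonic frequencies of that level; in this class one molecule passes through the saddle point. No vibration is ever at rest; what all of them keep at absolute zero is the zero-point energy, and its change enters the barrier. This step's barrier is 66.8 kcal/mol in electronic energy and 64.4 kcal/mol with zero-point energy: a correction of -2.4 kcal/mol. Counted over 49 of the class's steps, the correction has a median of -2.2 kcal/mol; the middle four fifths reach from -3.1 kcal/mol to -1.4 kcal/mol; the step told here lies inside that range. With only the electronic barrier of a further step in hand: take off 2.2 kcal/mol, keep 0.9 kcal/mol as margin; at least four of five counted steps lay inside. Here: 64.6 kcal/mol with the median correction, 64.4 kcal/mol by the calculation: 0.2 kcal/mol apart, inside the margin.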